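Look at the groups on and next to the reacting atoms in this reaction: `[H]/N=[C:8](\C)[CH2:4]/[C:3](O)=[CH:2]\C>>[H]/N=[C:8](\C)[C@@H:2](C)[C:3](O)=[CH2:4]`. In this step, as in every member of its class, a carbon-carbon bond forms, a carbon-carbon bond breaks, a carbon-carbon single bond becomes a double bond and a carbon-carbon double bond becomes a single bond; the members are steps that start from one molecule, all from two public data sets and recomputed here. The class takes in which changing bonds share an atom and leaves out all else in a structure; in size the members go up to 10 non-hydrogen atoms. Which atoms are these? C8 is the imine carbon: it has a double bond to a nitrogen that carries one hydrogen, and it bears a methyl group. C4 is a methylene carbon, the link between C8 and C3. C3 bears a hydroxyl group and has a double bond to C2, and C2 bears one hydrogen and a methyl group. The reactant is therefore an enol joined through C4 to an imine, on an unbranched chain of six carbons. What changes between these atoms? C8-C2 forms and C4-C8 breaks, and in the same step C4-C3 rises to a double bond and C3-C2 drops to a single bond. Where is the ring? At the saddle point, C8, C4, C3 and C2 form a ring of four atoms. And what is new in the product? The imine carbon C8 is now bonded to C2, a stereocentre with four different neighbours, and C4 is a terminal methylene on the enol carbon C3. In this class one molecule passes through the saddle point; its barriers here are measured from the minimum at the reactant end of the path, at B3LYP-D3(BJ)/def2-SVP, gas phase, on that level's own geometries and harmonic frequencies. No vibration is ever at rest; what all of them keep at absolute zero is the zero-point energy, and its change enters the barrier. For this step the calculation gives 80.1 kcal/mol in electronic energy and 76.8 kcal/mol with zero-point energy: its correction is -3.3 kcal/mol. Counted over 812 of the class's steps, the correction has a median of -2.6 kcal/mol; the middle four fifths reach from -3.5 kcal/mol to -1.4 kcal/mol; the step told here lies inside that range. To estimate a further step of this class, take 2.6 kcal/mol off its electronic barrier and expect to be within 1.2 kcal/mol, as for at least four in five counted steps. Here: 80.1 kcal/mol less 2.6 kcal/mol leaves 77.5 kcal/mol, against 76.8 kcal/mol computed: 0.7 kcal/mol apart, inside the margin.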